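Take the two reactions as drawn, and read off what sits on the reacting atoms. You have one nitrile sulfide, `C[C:2]#[N+:7][S-:9]`, and a second one, `COC(=O)C[C:2]#[N+:7][S-:9]`, and each meets the same alkyne, `[CH:1]#[C:8]C(C)(C)C`. On the alkyne, C8 carries the tert-butyl group and C1 carries a hydrogen. In the nitrile sulfide, C2 carries the varied group, and S9 is the other end, bonded to N7. Two new bonds form, C2-C8 and S9-C1. Each product is drawn with a five-membered ring: `Cc1nscc1C(C)(C)C` and `COC(=O)Cc1nscc1C(C)(C)C`.

What changes, and where does it sit? The group on C2 is a methyl group in one member and a (methoxycarbonyl)methyl group in the other. It stands directly on an atom that forms a new bond, and the ester lies one carbon away from C2, behind a methylene.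

What would you expect from the structures alone? The forecaster reasoned that the ester would exert a mild inductive pull on C2 through the methylene. The forecaster concluded that this nitrile sulfide would then be a marginally better partner for the alkyne. The forecaster expected the larger group to add some repulsion against the tert-butyl group on C8. The forecaster judged that these two effects should largely cancel. The two barriers should then come out about the same, with the (methoxycarbonyl)methyl member very slightly lower.

Barriers are counted from the separated molecules; unless something else is named they are given in electronic energy, in the gas phase, at ωB97M-V/def2-TZVP//B3LYP-D3(BJ)/def2-SVP. The blind forecast that the two barriers would come out about the same does not hold: the barrier in electronic energy above the separated molecules at ωB97M-V/def2-TZVP//B3LYP-D3(BJ)/def2-SVP in the gas phase for the (methoxycarbonyl)methyl member, 14.8 kcal/mol, is lower than that for the methyl member, 16.6 kcal/mol. As for the distance between the two, the blind forecast of 0.5 kcal/mol for the gap between the two barriers in electronic energy above the separated molecules at ωB97M-V/def2-TZVP//B3LYP-D3(BJ)/def2-SVP in the gas phase came out 1.3 kcal/mol too small. Take the one difference on its own: the barrier in electronic energy above the separated molecules at ωB97M-V/def2-TZVP//B3LYP-D3(BJ)/def2-SVP in the gas phase of the (methoxycarbonyl)methyl member lies 1.8 kcal/mol below that of the methyl member.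

What do the transition states look like? You ask about C2-C8 next, the bond at the carbon that carries the group, and then about S9-C1. The methyl member shows 2.45 Å for C2-C8 and 2.62 Å for S9-C1 at the transition state of the methyl member, and the (methoxycarbonyl)methyl member shows 2.44 Å for C2-C8 and 2.65 Å for S9-C1 at the transition state of the (methoxycarbonyl)methyl member. Bond orders are Wiberg bond orders in the IAO basis, at B3LYP-D3(BJ)/def2-SVP. The two members are about the same in the C2-C8 distance, the share of its change in bond order that C2-C8 has made and the share of its change in bond order that S9-C1 has made, all at the transition state.

How evenly do the two new bonds come in? S9-C1 and C2-C8 are about equally far along at the transition state of the methyl member, and S9-C1 and C2-C8 are about equally far along at the transition state of the (methoxycarbonyl)methyl member. And where on the path does the saddle point lie? The transition state is early in both members.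

Where does the step end? The reaction energy in electronic energy between the separate, relaxed molecules of the two sides at ωB97M-V/def2-TZVP//B3LYP-D3(BJ)/def2-SVP in the gas phase for the methyl member, -81.8 kcal/mol, is higher than that for the (methoxycarbonyl)methyl member, -86.1 kcal/mol.

Finally, back at the barriers, the barrier in electronic energy above the separated molecules at B3LYP-D3(BJ)/def2-SVP in the gas phase for the (methoxycarbonyl)methyl member, 10.3 kcal/mol, is lower than that for the methyl member, 12.2 kcal/mol.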